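Start with the bonds that have to be made and broken, and keep this reaction in front of you: `Clc1ccc([N:2]=[N+:6]=[N-:1])cc1.O=[N+]([O-])[C:8]1=[CH:5]CCC1>>O=[N+]([O-])[C@:8]12CCC[C@H:5]1[N:1]=[N:6][N:2]2c1ccc(Cl)cc1`. You have two new bonds to make: N2-C8 forms and N1-C5 forms. C8-C5 drops to a single bond, and N2-N6 drops to a single bond. As drawn, no bond breaks, and you end up with one molecule from two.

Now read the labels. In the azide, N2 bears the chlorophenyl ring, N6 stands in the middle with a positive formal charge, and N1 stands at the end with a negative formal charge. In the alkene, C8 carries the nitro group and C5 carries one hydrogen. The alkene's ring holds five carbon atoms. The other three carbons of that ring take no part in the drawn changes. In the product, N2 is bonded to N6, to C8 and to the chlorophenyl ring, while N1 is bonded to N6 and C5. N6 still stands between N1 and N2. C8 keeps its nitro group and C5 keeps its hydrogen. The product holds two five-membered rings that share one bond. As drawn, from left to right, this step is a 1,3-dipolar cycloaddition of an azide to an alkene.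

Before you walk along the path, take two conventions on board. The level is B3LYP-D3(BJ)/def2-SVP in the gas phase, the energies are given in electronic energy and a barrier is counted from the complex of the two partners, unless something else is named. Alongside that, by bond order is meant the Wiberg bond order in the IAO basis.

Put your eye on the pair N2 and C8, and on the pair N1 and C5. 4% of the way along the stretch of the path in which the bonds change, the electronic energy at B3LYP-D3(BJ)/def2-SVP in the gas phase lies 8.5 kcal/mol above the complex of the two partners; N2-C8 measures 2.52 Å (bond order 0.05), N1-C5 measures 2.48 Å (0.07).

Where does the transition state lie? The transition state comes at 41% of the stretch of the path in which the bonds change. How high does it stand? The calculation gives a 17.5 kcal/mol barrier in electronic energy above the complex of the two partners at B3LYP-D3(BJ)/def2-SVP in the gas phase, and right beside it you can set a 22.2 kcal/mol barrier in electronic energy above the complex of the two partners at ωB97M-V/def2-TZVP//B3LYP-D3(BJ)/def2-SVP in the gas phase. Is this transition state early or late? At the transition state the two forming bonds stand, on average, at 35% of their change in bond order; under 40% counts as early and over 60% as late, so it is early; the per cent of the stretch measures something else, the place on the way. As for the profile as a whole, the path runs in one stage.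

Past the saddle, look again at N2 with C8 and at N1 with C5. 73% of the way along the stretch of the path in which the bonds change, the electronic energy at B3LYP-D3(BJ)/def2-SVP in the gas phase lies 4.6 kcal/mol above the complex of the two partners; N2-C8 measures 1.90 Å (bond order 0.63), N1-C5 measures 1.64 Å (0.84). At 73% of that stretch the path is not yet at its end: the energy there lies 26.5 kcal/mol above the minimum at the product end of the path. For the whole step, you have a reaction energy that comes to -21.9 kcal/mol in electronic energy between the minima at the two ends of the path at B3LYP-D3(BJ)/def2-SVP in the gas phase.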